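Which groups sit on or next to the reacting atoms can be read off the drawn reaction, `C=[CH:3][C:8](=C)[N:2]=[C:7](C)C>>C=[CH:3][N+:2](=[C:7](C)C)[C-:8]=C`. The class of this step gathers steps that start from one molecule, drawn from two public data sets and recomputed at one level, in each of which, as here, a carbon-nitrogen bond forms and a carbon-carbon bond breaks. For the class it counts which bonds change and which of them share an atom, nothing else in the molecule; no member has more than 10 non-hydrogen atoms.

What stands on C8? In the reactant, C8 has three neighbours: a methylene end joined by a double bond, C3, and N2. C3 is the inner carbon of a vinyl group, with one hydrogen and a double bond to its own methylene end. The two double bonds are joined through C8-C3, so these carbons belong to a chain of four carbon atoms.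

What stands on the nitrogen? N2 has two neighbours, C8 and C7, and its double bond runs to C7. C7 carries two methyl groups. Neither N2 nor C8 bears a hydrogen.

Which bonds change? C8-C3 breaks and C3-N2 forms in the same step. Both bonds end at C3, and C8 and N2 are bonded neighbours. The vinyl group is attached through C3 in both molecules, on C8 in the reactant and on N2 in the product.

What is new in the product, `C=[C-:8][N+:2]([CH:3]=C)=[C:7](C)C`? N2 now has three neighbours and a formal positive charge. C8 has two neighbours, N2 and its methylene end, and a formal negative charge.

One level throughout, B3LYP-D3(BJ)/def2-SVP, geometries and harmonic frequencies included; 298.15 K, an ideal gas at 1 atm; in this class one molecule passes through the saddle point; each barrier is taken from the minimum at the reactant end of the path. The Gibbs free energy of activation is the electronic barrier plus the changes in zero-point energy and thermal enthalpy, plus the entropy term, which is minus the temperature times the change in entropy. This step's barrier: 85.3 kcal/mol in electronic energy, 83.2 kcal/mol in free energy; the correction is -2.1 kcal/mol. 250 steps of the class are counted: their median correction is -2.0 kcal/mol, and four of five run from -3.3 kcal/mol to -1.3 kcal/mol; this step's correction lies inside that range. To estimate a further step of this class, take 2.0 kcal/mol off its electronic barrier and expect to be within 1.3 kcal/mol, as for at least four in five counted steps. Applied here the rule yields 83.3 kcal/mol, the calculation 83.2 kcal/mol; that leaves 0.1 kcal/mol, which is inside the margin.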